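`CCC[C@H:3]1[CH2:11][C@H:7]2[CH:5]=[CH:10][C@@H:6]1[CH:2]=[CH:4]2`

A propyl group on C3 is the one substituent on the reacting carbons of `CCC[C@H:3]1[CH2:11][C@H:7]2[CH:5]=[CH:10][C@@H:6]1[CH:2]=[CH:4]2>>CCC[CH:3]=[CH2:11].[cH:7]1[cH:5][cH:10][cH:6][cH:2][cH:4]1`. As drawn, from left to right, this step is a retro-Diels-Alder loss of an alkene from a bicyclooctadiene to an arene. Every other position on these carbons carries hydrogen: C11 is a methylene carbon with two hydrogens, and C3, C6 and C7 hold one hydrogen each. C5, C10, C2 and C4 are likewise ring carbons with one hydrogen each. The propyl chain is unbranched and is joined to the frame through C3 alone.

In `CCC[C@H:3]1[CH2:11][C@H:7]2[CH:5]=[CH:10][C@@H:6]1[CH:2]=[CH:4]2`, C6 and C7 are the two bridgeheads, and three bridges of two carbons each span them. The bridge made of C3 and C11 is saturated: C3 is bonded to bridgehead C6, and C11 to bridgehead C7. The bridge made of C5 and C10 and the bridge made of C2 and C4 each hold one drawn double bond. C5 and C4 are bonded to C7, while C10 and C2 are bonded to C6. The frame contains three six-membered rings. One of them runs through C7, C5, C10, C6, C2 and C4 and holds both double bonds; the other two each contain the saturated bridge. C3, C6 and C7 are drawn as stereocentres, and neither product has one.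

Two bonds break: C7-C11 and C6-C3. Each runs from a bridgehead to the saturated bridge. They differ as drawn at that bridge, where C6-C3 ends on the carbon bearing the propyl group and C7-C11 ends on the methylene carbon. No bond forms between atoms that were apart, for every carbon-carbon bond of the products already stands in the reactant. C3-C11 rises to a double bond, which gives `[CH2:11]=[CH:3]CCC`, with C3 as the carbon bearing the propyl chain and C11 as the methylene end. The six-membered ring holding the two double bonds becomes `[cH:7]1[cH:5][cH:10][cH:6][cH:2][cH:4]1`, benzene. Within it, C7-C5, C7-C4, C10-C6 and C6-C2, all drawn single in the reactant, gain double-bond character, and C5-C10 and C2-C4, drawn double in the reactant, become ring bonds of benzene. The propyl chain passes unchanged into the alkene.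

Energies are electronic, at B3LYP-D3(BJ)/def2-SVP in the gas phase, counted from the minimum at the reactant end of the path; how far a bond has come means the share made of its change in Wiberg bond order between the path's two ends. The step has a barrier of 28.2 kcal/mol and a reaction energy of -9.3 kcal/mol. The saddle point has C7-C11 at 2.07 Å (bond order 0.50) and C6-C3 at 2.13 Å (bond order 0.46). There the two breaking bonds have come 49% of their way on the mean; in its class, 43 steps computed alike, the median is 50% and eight of ten lie between 49% and 50%: this step lies at the lower edge of that span. Up to a reaction energy of -10.3 kcal/mol, their median, these steps make up the more downhill half, with saddle points at a median of 49%; the other half at 50%: in this class the two halves do not part clearly; this step is of the less downhill half. Over 87 classes computed alike the classes' saddle points lie at a median of 27% in the most downhill third of the classes, by their median reaction energies (-107.9 kcal/mol to -31.5 kcal/mol), of 39% in the middle third and of 51% in the third at the uphill end (-9.5 kcal/mol to +39.7 kcal/mol); this step's class, at -10.3 kcal/mol, stands in the middle third; for related steps textbooks know this direction, the more downhill the earlier the saddle point, as the Hammond postulate.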